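Which bonds form and which break, and between which atoms, in the step `C[CH:2]([CH3:8])[S@@:5](C)=[N:9]C(=O)c1ccc(C#N)cc1>>C[CH:2]=[CH2:8].C[S:5][NH:9]C(=O)c1ccc(C#N)cc1`?

The reactant `C[CH:2]([CH3:8])[S@@:5](C)=[N:9]C(=O)c1ccc(C#N)cc1` is a sulfilimine whose sulfur, S5, is drawn as a stereocentre. An isopropyl group is bonded to S5 through its central carbon, C2. That group has two methyl arms; the labels single out one of them, C8, one of whose three hydrogens is called H8 here. N9 carries no hydrogen in the reactant. It bears an acyl group, a benzoyl group with a cyano group para to the carbonyl carbon.

As drawn, from left to right, this step is a syn elimination of a sulfilimine over five centres, the nitrogen taking the beta hydrogen, giving an alkene and a sulfenamide.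

The product side holds two molecules. One is propene, `[CH2:8]=[CH:2]C`, made up of the three carbons of the isopropyl group. C2 is its methyl-bearing alkene carbon and C8 its methylene end. The other is the sulfenamide `C[S:5][NH:9]C(=O)c1ccc(C#N)cc1`, an amide whose nitrogen N9 now carries a methylthio group.

One bond is new on the product side: H8-N9 forms. Two bonds are gone: H8-C8 breaks at the methyl arm, and C2-S5 breaks at the sulfur. C8-C2 rises to a double bond in the same step. The link between sulfur and nitrogen is drawn double in the reactant and single in the sulfenamide. S5 bears no stereo mark on the product side, and neither side shows a formal charge.

Throughout this class one molecule becomes two; energies, geometries and harmonic frequencies alike come from B3LYP-D3(BJ)/def2-SVP, gas phase; both reaction energies are taken between the separate, relaxed molecules of the two sides, the reactant side's energy being taken off the product side's; 298.15 K, every species an ideal gas at 1 atm; the entropy term means minus the temperature times the entropy of the product side less that of the reactant side, so lost entropy shows as a plus. This step's reaction energy: 2.4 kcal/mol in electronic energy, -12.6 kcal/mol in free energy; the correction is -15.0 kcal/mol. -13.2 kcal/mol is the entropy term by itself: splitting one molecule into two trades vibration for translation and rotation; what is left of the correction, -1.8 kcal/mol, is zero-point energy and thermal enthalpy. Class aside, over 8,900 computed steps in which one molecule becomes two, none larger than 27 non-hydrogen atoms, the median correction is -15.2 kcal/mol, four in five from -17.1 kcal/mol to -13.4 kcal/mol; so the rule by the count of molecules reads, for a step of no known class: its electronic reaction energy less 15.2 kcal/mol, with 1.9 kcal/mol as the margin. The margin is too narrow for some kinds of splitting, though, which take off about 18 kcal/mol. For the 95 steps counted in this class alone the correction has a median of -13.7 kcal/mol and spans -15.0 kcal/mol to -13.3 kcal/mol in four cases of five; this step's own correction lies at the lower end of that range. To estimate the reaction energy in free energy of a further step of this class, take 13.7 kcal/mol off its electronic reaction energy and allow a margin of 1.3 kcal/mol, that range's farthest reach from its median, which covers at least four in five of the counted steps; both margins are on the correction between the two kinds of energy, neither on the level's own error. This step by the count of molecules: -12.8 kcal/mol, against -12.6 kcal/mol from the calculation, a gap of 0.2 kcal/mol, inside the count's margin of 1.9 kcal/mol. With the class's median instead, 2.4 kcal/mol less 13.7 kcal/mol makes -11.3 kcal/mol, 1.3 kcal/mol away from the computed -12.6 kcal/mol, inside the class's margin of 1.3 kcal/mol; on this step the rule by the count of molecules is the closer of the two.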